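How far along its path does the saddle point of this step lie, and does it go with the rest of its class?

Begin at the reactant end of the path, before any bond has started to change. There are two partners, `CC/[N:4]=[N+:9](\C)[N-:7]C(C)=O` and `C[CH:3]=[CH2:6]`, and the whole step, with labels on the reacting atoms, is `CC/[N:4]=[N+:9](\C)[N-:7]C(C)=O.C[CH:3]=[CH2:6]>>CC[N:4]1[N:9](C)[N:7](C(C)=O)[C@@H:3](C)[CH2:6]1`. As drawn, from left to right, this step is a 1,3-dipolar cycloaddition of an azimine to an alkene.

Take the azimine `CC/[N:4]=[N+:9](\C)[N-:7]C(C)=O` atom by atom. It holds a chain of three nitrogens, N4, N9 and N7. N4 carries an ethyl group and no formal charge, and a double bond joins it to N9. N9 carries a methyl group and the formal positive charge. A single bond joins N9 to N7, which carries the formal negative charge and bears an acetyl group through that group's carbonyl carbon. The two outer nitrogens of the chain therefore differ: one has an ethyl group, the other an acetyl group.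

The alkene `[CH2:6]=[CH:3]C` is propene. Its double bond joins C3 to C6. C3 carries a methyl group and one hydrogen, while C6 is a methylene end with two hydrogens and no other group.

Now look at the other side of the arrow, the product `CC[N:4]1[CH2:6][C@H:3](C)[N:7](C(C)=O)[N:9]1C`. Two new bonds appear here: N4-C6 forms, joining the nitrogen with the ethyl group to the methylene end. N7-C3 forms as well, joining the nitrogen with the acetyl group to the carbon with the methyl group. N4-N9 drops to a single bond, and C6-C3 drops to a single bond. The formal charges on N9 and N7 are gone as drawn.

In the product, N4, N9, N7, C3 and C6 make up a five-membered ring in which every ring bond is single. Each substituent stays on its atom: ethyl on N4, methyl on N9, acetyl on N7, methyl on C3. At the saddle point, between these two ends, the reacting atoms form a ring of five atoms, and the shape is exo.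

Energies are electronic, at B3LYP-D3(BJ)/def2-SVP in the gas phase, counted from the complex of the two partners; how far a bond has come means the share made of its change in Wiberg bond order between the path's two ends. The step has a barrier of 14.5 kcal/mol and a reaction energy of -34.2 kcal/mol. The saddle point has N4-C6 at 2.07 Å (bond order 0.42) and N7-C3 at 2.28 Å (bond order 0.31). The 202 steps of its class, computed alike, have a median of 39% for how far the two forming bonds have come at the saddle point, and eight of ten lie between 34% and 42%; here it is 37% on the mean: this step lies inside that span. Cut in two at their median reaction energy, -29.3 kcal/mol, these steps part so: the more downhill half has its saddle points at a median of 37%, the other half at 39%: in this class the bonds have come less far at the saddle points of the more downhill steps; this step is of the more downhill half. Three classes computed alike, in the order of their median reaction energies, each with that median and with the median of how far the bonds have come at its saddle points: 78 steps of the kind an oxidation of a sulfide or thiophene at sulfur by a peracid: -41.9 kcal/mol, 26%; this step's own class, 202 steps: -29.3 kcal/mol, 39%; 47 steps of the kind a [3,3]-sigmatropic shift of an allylic azide (Winstein rearrangement): +3.7 kcal/mol, 53%. On a next step of this step's class allow for 5 points to either side of the class's median: eight of ten or more of its steps lie within that; less far the more downhill that next step is. At the more reliable ωB97M-V/def2-TZVP the median reaction energy for the oxidation of a sulfide or thiophene at sulfur by a peracid would be about -52 kcal/mol in place of -41.9 kcal/mol.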